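`C[N:7]([O:8]N)[CH:4](N)N`

Four bonds have to change in one step, and it pays to name them. C4-H4 breaks and N7-O8 breaks; N7-H4 forms and C4-O8 forms. The labelled reaction is `C[N:7]([O:8]N)[CH:4](N)N>>C[NH:7][C:4](N)(N)[O:8]N`.

What do the drawn structures say? In the reactant `C[N:7]([O:8]N)[CH:4](N)N`, N7 carries a methyl group, the oxygen O8 with its amino group, and the carbon C4. C4 itself holds two amino groups and the hydrogen H4. In the product `C[NH:7][C:4](N)(N)[O:8]N`, the hydrogen and the aminooxy group have changed places: the former H4 now sits on N7, and O8 now sits on C4. The bond between N7 and C4 stays as drawn on both sides. At the saddle point the reacting atoms C4, H4, N7 and O8 form a ring of four atoms.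

How high is the barrier of such an exchange? And how does the answer depend on the level at which the energy is taken? A number means nothing until its conventions are fixed. For what comes next, the level is B3LYP-D3(BJ)/def2-SVP in the gas phase and the energies are given in electronic energy, unless something else is named; a barrier is counted from the minimum at the reactant end of the path. The saddle point and the minima on both sides of it were optimised at B3LYP-D3(BJ)/def2-SVP, and every other level is a single point on those geometries.

What does the change of level do to the barrier? Set against B3LYP-D3(BJ)/def2-SVP, M06-2X/def2-TZVP//B3LYP-D3(BJ)/def2-SVP raises the barrier, counted from the minimum at the reactant end of the path, by 6.9 kcal/mol, both in electronic energy in the gas phase. For the remaining level, set against B3LYP-D3(BJ)/def2-SVP, ωB97M-V/def2-TZVP//B3LYP-D3(BJ)/def2-SVP raises the barrier, counted from the minimum at the reactant end of the path, by 5.3 kcal/mol, both in electronic energy in the gas phase.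

With the shifts known, which barriers stand beside them? In the calculation, the barrier in electronic energy above the minimum at the reactant end of the path in the gas phase, always with the saddle point and the minima on both sides as optimised at B3LYP-D3(BJ)/def2-SVP, comes to 59.7 kcal/mol at B3LYP-D3(BJ)/def2-SVP, 66.6 kcal/mol at M06-2X/def2-TZVP and 65.0 kcal/mol at ωB97M-V/def2-TZVP.

One question is still open: where does the product end of the path lie relative to the reactant end? The calculation finds a reaction energy in electronic energy between the minima at the two ends of the path at B3LYP-D3(BJ)/def2-SVP in the gas phase that comes to -35.1 kcal/mol. Next comes a reaction energy in electronic energy between the minima at the two ends of the path at M06-2X/def2-TZVP//B3LYP-D3(BJ)/def2-SVP in the gas phase that comes to -37.1 kcal/mol. Beside these stands a reaction energy in electronic energy between the minima at the two ends of the path at ωB97M-V/def2-TZVP//B3LYP-D3(BJ)/def2-SVP in the gas phase that comes to -37.4 kcal/mol.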